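The formyl member is `C[CH:2](C)[C@@H:8](C=O)[O:3][CH:4]=[O:6]>>C[C:2](C)=[CH:8]C=O.[O:3]=[CH:4][OH:6]`, the phenyl member `C[CH:2](C)[C@@H:8](c1ccccc1)[O:3][CH:4]=[O:6]>>C[C:2](C)=[CH:8]c1ccccc1.[O:3]=[CH:4][OH:6]`. The two reactions shown share their class: either one, taken from left to right as drawn, is an ester pyrolysis (syn elimination of an acid from a carboxylic or carbonic ester).

One group is swapped and that's all: C8 carries a formyl group in the formyl member and a phenyl group in the phenyl member. Left-hand side, in each member: a single molecule, an ester of formic acid, with O3 of the ester group on C8 and an isopropyl group on C8 through C2, which holds H2. Right-hand side, in each member: two separate molecules. One is formic acid, made up of O3, C4, O6 and H2 plus the hydrogen on C4. The other is an alkene with two methyl groups on C2; C8 is its other double-bond carbon. Bond bookkeeping, the same for both members: H2-O6 is the new bond, while H2-C2 and C8-O3 are gone. C2-C8 rises to a double bond, O3-C4 rises to a double bond, and C4-O6 drops to a single bond. Where the swapped group sits: on the left, directly on C8, an atom whose bonds change. On the right, still on C8, now an alkene carbon, in the molecule that does not contain H2.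

The four numbers rest on the structures optimised at B3LYP-D3(BJ)/def2-SVP; either member's reaction energy is a difference between the separate, relaxed molecules of the two sides: right-hand side less left-hand side; which member has the lower, that is the more negative, reaction energy is said only for differences above 1.0 kcal/mol; what is compared throughout is the electronic reaction energy in the gas phase. Taken at M06-2X/def2-TZVP, the reaction energy is 12.3 kcal/mol in the formyl member's case and 15.3 kcal/mol in the phenyl member's: the formyl member is lower in reaction energy by 3.0 kcal/mol. At ωB97M-V/def2-TZVP the formyl member shows a reaction energy of 12.0 kcal/mol, the phenyl member one of 16.0 kcal/mol, so that the formyl member lies 4.0 kcal/mol lower. The phenyl member's reaction energy less the formyl member's equals the energy of an exchange on paper, in which the phenyl member's reaction runs forwards and the formyl member's backwards. The shifts from M06-2X/def2-TZVP to ωB97M-V/def2-TZVP are -0.3 kcal/mol (the formyl member) and +0.7 kcal/mol (the phenyl member); the difference reads +3.0 kcal/mol at M06-2X/def2-TZVP and +4.0 kcal/mol at ωB97M-V/def2-TZVP and so changes by 1.0 kcal/mol. The count for this class covers 202 pairs built from 216 reactions: one reaction energy shifts by 0.3 kcal/mol and a pair's difference by 0.3 kcal/mol (median sizes); in eight pairs out of ten the difference changes by 0.8 kcal/mol at most; a lower member is named at M06-2X/def2-TZVP in 122 pairs; at ωB97M-V/def2-TZVP that member stays lower in 110, gives way in none, and the call is too close in 12; this pair was itself counted for the class. For a pair of the class that was not counted, take the difference as it stands at M06-2X/def2-TZVP and use that value at ωB97M-V/def2-TZVP: eight pairs out of ten stay within 0.8 kcal/mol; in 110 of the 122 ranked pairs the lower member stays the same; single reaction energies are shifted no more than differences in this class: 0.3 kcal/mol against 0.3 kcal/mol in the median; what is measured is the change of level, not the error of either level. This pair: a change of 1.0 kcal/mol in the difference, outside the 0.8 kcal/mol that covers eight pairs in ten; the ranking is the same both times: the formyl member lies lower at M06-2X/def2-TZVP and at ωB97M-V/def2-TZVP.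

How often such an estimate holds was counted on some computed cases of the class; for further cases it may hold less often.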